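Two bonds differ between the two sides of `c1(=O)c(c[n:9]c2c(cccn21)OCc1ccccc1)-c1ccccc1.Fc1ccc(cc1)[CH2:4][Br:1]>>c1(=O)n2cccc(OCc3ccccc3)c2[n+:9](cc1-c1ccccc1)[CH2:4]c1ccc(F)cc1.[Br-:1]`: N9-C4 forms and C4-Br1 breaks.

The drawing shows a displacement of halide from an alkyl halide by a pyridine-type ring nitrogen. In the substrate N9 has two ring neighbours and carries no substituent of its own. In the product it bears C4, the methylene carbon of the fluorobenzyl group, and has a formal positive charge. Br1, bonded to C4 in the fluorobenzyl bromide, stands alone in the product as a bromide anion. The carbonyl group, the phenyl group and the benzyloxy group appear on both sides with the same bonds.

How high is the saddle point between these two sides, and is that height one number or several? One convention comes before any energy: barriers count from the isolated molecules, in gas-phase electronic energy, save where noted. The structures and energies were obtained with the neural network potential OrbMol v2. Under it the calculation gives the step a barrier of 20.5 kcal/mol, in electronic energy, above the separate molecules. One starting conformer lies behind the barrier.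

What becomes of that height when electronic energy gives way to free energy? The treatment of low modes after Grimme gives each vibration an entropy between that of a harmonic oscillator and that of a free rotor, closer to the rotor the softer the vibration, while zero-point energy and enthalpy stay harmonic. On the scale of free energy (low modes treated after Grimme, 298 K, 1 atm), the barrier from the isolated molecules stands 15.7 kcal/mol higher than in electronic energy. The step then has a barrier of 36.2 kcal/mol, in free energy, above the separated molecules.

From where is a barrier between two partners counted? Two molecules offer two zeros: the pair apart, and the pair held together on the reactant side. Counting from the complex of both partners instead of the isolated molecules puts 10.8 kcal/mol on the electronic barrier. For the same saddle point the calculation also holds a barrier of 31.3 kcal/mol, in electronic energy, above the complex of the two partners. Beside it stands a barrier of 32.4 kcal/mol, in free energy, above the complex of the two partners. The potential was trained to match ωB97M-V/def2-TZVPD.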